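Look at the reaction as drawn, `NC(N)[NH:4][CH3:9].[NH:5]=[CH2:2]>>NC(N)[NH:4][CH2:2][NH:5][CH3:9]`, and start with what sits on and next to the reacting atoms. By its class are meant the steps of two public data sets, computed anew, that share its pattern of bonds formed, broken and changed in order between the same elements.

What do you have on the left? One molecule is `[CH3:9][NH:4]C(N)N`. Its nitrogen N4 bears one hydrogen, the methyl carbon C9 and a neighbouring carbon, and that neighbouring carbon carries two amino groups and one hydrogen. Those two amino groups stand one atom away from N4, and they appear unchanged on both sides of the arrow. The other molecule is `[CH2:2]=[NH:5]`, methanimine: a methylene carbon, C2, joined by a double bond to N5, which bears one hydrogen. Nothing else stands on C2 or N5. Is any charge drawn? None: both molecules are neutral as drawn, and neither contains a ring.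

Which bonds have to change? Set the two sides against each other and you can read that off. C9-N4 breaks, which takes the methyl group off N4. C2-N4 forms, joining the methylene carbon to that nitrogen. C9-N5 forms, giving the methyl group a new nitrogen. C2-N5 drops to a single bond. All four changes belong to the same step. And at the saddle point? There the reacting atoms N4, C9, N5 and C2 form a ring of four atoms.

What is new in the product, `[CH3:9][NH:5][CH2:2][NH:4]C(N)N`? The bonds C2-N4 and C9-N5 are new: C2 is now a methylene group between two nitrogens, N4 bears C2 in the place of the methyl group, and N5 bears the methyl group and its hydrogen.

Geometries from B3LYP-D3(BJ)/def2-SVP; on them electronic energies in the gas phase, barriers from the separated molecules. Between B3LYP/def2-SVP and B3LYP-D3(BJ)/def2-SVP this step's barrier moves by -5.1 kcal/mol: from 75.4 kcal/mol to 70.3 kcal/mol. Of its class 106 steps are computed alike: for them that move has a median of -6.7 kcal/mol, and eight of ten lie between -8.1 kcal/mol and -5.1 kcal/mol: this step lies at the upper edge of that span. In eight of ten or more of these steps the class's median, added to the barrier at B3LYP/def2-SVP, gave the barrier at B3LYP-D3(BJ)/def2-SVP to within 1.6 kcal/mol: on a next step of the class computed alike allow for that much. For this step too the sum came within the allowance: 68.7 kcal/mol, 1.6 kcal/mol from its barrier at B3LYP-D3(BJ)/def2-SVP; with nothing added the two barriers lie 5.1 kcal/mol apart; this step is itself among the 106 steps counted.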